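The step is drawn as `O=C(O)[C@H:4]1[CH-:6][N@H+:7]1O>>O=C(O)/[CH:4]=[CH:6]\[NH:7]O`: a carboxylic acid group sits on C4, a hydroxy group sits on N7, and C6 carries one hydrogen and no further group. The steps of one class all share one pattern of changing bonds between the same elements; in this step a carbon-nitrogen bond breaks and a carbon-carbon single bond becomes a double bond; the members are steps that start from one molecule, taken from a public data set and computed anew. Membership goes by the changing bonds and by which of them share an atom, not by what else the molecule bears; the largest member has 10 non-hydrogen atoms. The reactant is a three-membered ring of C4, C6 and N7, and it carries two formal charges of opposite sign, which leave the molecule neutral overall. The positive charge stands on N7, which has four bonds: to C4, to C6, to its hydrogen and to the oxygen of the hydroxy group. The negative charge stands on C6, which is bonded to C4, to N7 and to its hydrogen. C4 carries no formal charge; its four bonds run to C6, to N7, to its hydrogen and to the carbon of the carboxylic acid group. C4 and N7 are both drawn with a defined configuration. In the step, N7-C4 breaks and the ring opens. C6-C4 rises to a double bond. The product is an open chain with neither formal charge, and the double bond between C4 and C6 is new in it. C4 now bears the carboxylic acid group and one hydrogen, C6 bears N7 and one hydrogen, and N7 is a neutral nitrogen with its hydrogen and the hydroxy group. Measured from the minimum at the reactant end of the path, the two barriers share one level, B3LYP-D3(BJ)/def2-SVP, which also gave geometries and harmonic frequencies; the gas counts as ideal, 1 atm, 298.15 K; in this class one molecule passes through the saddle point. The Gibbs free energy of activation is the electronic barrier plus the changes in zero-point energy and thermal enthalpy, plus the entropy term, which is minus the temperature times the change in entropy. In free energy the barrier of this step reads 4.5 kcal/mol, in electronic energy 5.5 kcal/mol: they differ by the correction, -1.0 kcal/mol. 74 steps of the class are counted: their median correction is -1.0 kcal/mol, and four of five run from -1.6 kcal/mol to -0.5 kcal/mol; this step's correction lies inside that range. An estimate for a further step of the class: its electronic barrier with 1.0 kcal/mol taken off, give or take 0.6 kcal/mol; at least four counted steps in five bear that out. Checked on this step itself: 4.5 kcal/mol from the rule, 4.5 kcal/mol from the calculation, a distance of 0.0 kcal/mol, inside the margin.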